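`CCOC(=O)[C:7]1=[CH:3][C@@H:2](C)[C:6](=[O:1])[CH2:4]1>>CCOC(=O)[C:7](/[CH:3]=[CH:2]/C)=[CH2:4].[C-:6]#[O+:1]`

`C[C@H:2]1[CH:3]=[C:7](C=O)[CH2:4][C:6]1=[O:1]>>C/[CH:2]=[CH:3]/[C:7](C=O)=[CH2:4].[C-:6]#[O+:1]`

The pair shown is made of two reactions of a single class: from left to right as drawn, a cheletropic loss of carbon monoxide from a cyclic ketone to a diene each time.

Same in both: the left-hand side is one molecule, a ring of five carbon atoms that holds a ketone and a carbon-carbon double bond and carries a methyl group. The right-hand side is two molecules, an open-chain diene and carbon monoxide. Atom by atom, for both members: C6 is the ketone carbon, bonded to O1, and sits in the ring between C2 and C4, and C2 bears the methyl group. C2-C6 breaks and C4-C6 breaks, and C6 and O1 stand on the right-hand side as carbon monoxide. C6-O1 is a double bond on the left-hand side and a triple bond on the right-hand side. C2-C3 rises to a double bond, C7-C4 rises to a double bond, and C3-C7 drops to a single bond. The one group that is changed stands on C7: an ethoxycarbonyl group in the ethoxycarbonyl member, a formyl group in the formyl member. It is on C7 on both sides, so it sits directly on an atom whose bonds to C3 and C4 change. C7 is also bonded to C4, one end of C4-C6.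

Lower means further towards the negative; at 1.0 kcal/mol or less apart, two reaction energies are too close to call; a reaction energy is, for both members, the difference between the separate, relaxed molecules of the two sides, left-hand side subtracted from right-hand side; the four reaction energies are computed at B3LYP-D3(BJ)/def2-SVP for the gas phase; the four numbers rest on the structures optimised at B3LYP-D3(BJ)/def2-SVP, on which the harmonic frequencies are computed at the same level; in the free energies the temperature is 298.15 K and each molecule is an ideal gas at 1 atm; two product molecules have more free motion than the one reactant had, and only the free energy counts that gain of entropy.

The ethoxycarbonyl member has a reaction energy of 29.9 kcal/mol in electronic energy, the formyl member one of 28.5 kcal/mol; the difference comes to 1.4 kcal/mol, and the lower value belongs to the formyl member.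

The reaction energies in free energy are 14.7 kcal/mol (the ethoxycarbonyl member) and 13.7 kcal/mol (the formyl member): a difference of 1.0 kcal/mol, too close to call.

Run the formyl member's reaction forwards and the ethoxycarbonyl member's backwards, on paper: the energy of that exchange is the formyl member's reaction energy less the ethoxycarbonyl member's.

The ethoxycarbonyl member's reaction energy shifts by -15.2 kcal/mol between electronic energy and free energy; the formyl member's shifts by -14.8 kcal/mol; the difference between the two changes by 0.4 kcal/mol, from -1.4 kcal/mol to -1.0 kcal/mol.

For 320 pairs from 264 reactions of the class, a pair's difference changes by a median of 0.3 kcal/mol, against 14.8 kcal/mol for a reaction energy alone, both as sizes; in eight pairs out of ten the change is 0.7 kcal/mol or less; of 192 pairs with a lower member in electronic energy, that member is still the lower in free energy in 163, the other one in none, and the call is too close in 29; this pair is part of that count.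

Given a further pair from this class, take the difference as it stands in electronic energy and use that value in free energy: eight pairs out of ten stay within 0.7 kcal/mol; of the 192 ranked pairs the ranking survives in 163; the 0.3 kcal/mol of a difference compares with 14.8 kcal/mol for a reaction energy on its own: at least double; agreement between the two settings is counted; the accuracy of the harmonic treatment is a separate matter.

Held against that rule, this pair's difference changes by 0.4 kcal/mol, within the rule's 0.7 kcal/mol; the ranking that can be given in electronic energy, with the formyl member lower, is too close to call in free energy.

How often such an estimate holds was counted on some computed cases of the class; for further cases it may hold less often.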